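`CC[C:7](=[O:4])[N:5](C)[Si:1](C)(C)C>>CC/[C:7]([O:4][Si:1](C)(C)C)=[N:5]\C`

`C[N:5]([C:7](C(F)F)=[O:4])[Si:1](C)(C)C>>C/[N:5]=[C:7](\C(F)F)[O:4][Si:1](C)(C)C`

As drawn, from left to right, either reaction is a 1,3-shift of a silyl group from nitrogen to oxygen.

The single change between the two structures is the group on C7: an ethyl group in the ethyl member, a difluoromethyl group in the difluoromethyl member. The carbon attached to C7 is a methylene carbon bearing a methyl group in the ethyl member, and it bears two fluorine atoms and one hydrogen atom in the difluoromethyl member. Each reactant is an amide: C7 is the carbonyl carbon, double-bonded to O4 and single-bonded to N5, and N5 carries a methyl group and the trimethylsilyl group through Si1. In both reactions the Si1-O4 bond forms and the Si1-N5 bond breaks, while N5-C7 rises to a double bond and C7-O4 drops to a single bond. The varied group stands on C7, which is in neither the bond that forms nor the bond that breaks; C7 is bonded to O4 and to N5, so the group sits next to both atoms that change partner at silicon. Each product is a silyl imidate, with the trimethylsilyl group on O4, the methyl group still on N5 and the varied group still on C7.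

Every barrier below is computed at B3LYP-D3(BJ)/def2-SVP in the gas phase; the two barriers have the same kind of zero: the reactant at its lowest located minimum; no lower barrier is named where the two lie within 1.0 kcal/mol; no structure is optimised anew for the other kind of energy: geometries and harmonic frequencies are those of B3LYP-D3(BJ)/def2-SVP; zero-point-corrected means that the zero-point energy of the harmonic vibrations is added to the electronic energy.

In electronic energy the calculation gives 18.3 kcal/mol for the ethyl member and 20.5 kcal/mol for the difluoromethyl member: the two lie 2.2 kcal/mol apart, and the ethyl member has the lower barrier.

The barriers in the zero-point-corrected energy are 17.6 kcal/mol for the ethyl member and 19.6 kcal/mol for the difluoromethyl member; between the two lies a gap of 2.0 kcal/mol, the ethyl member being the lower.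

The change from electronic energy to the zero-point-corrected energy moves the ethyl member's barrier by -0.7 kcal/mol and the difluoromethyl member's by -0.9 kcal/mol: the gap (the difluoromethyl member's barrier less the ethyl member's) goes from +2.2 kcal/mol to +2.0 kcal/mol and so moves by 0.2 kcal/mol.

Over 244 counted pairs, made of 171 reactions of this class, 0.5 kcal/mol is the median size of a barrier's move and 0.2 kcal/mol that of a gap's; eight of ten gaps move by 0.3 kcal/mol or less; 162 of the pairs have a gap that is called in electronic energy: in the zero-point-corrected energy the order is kept in 151 of these, turned round in none and too close to call in 11; this pair is among those counted.

Turning to a further pair of the class, the gap in the zero-point-corrected energy is usually found within 0.3 kcal/mol of the gap in electronic energy; a single barrier is another matter: its median move, 0.5 kcal/mol, is at least twice the gap's, 0.2 kcal/mol; none of these numbers says how accurate the harmonic treatment is.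

For this pair the gap's move is 0.2 kcal/mol: within the 0.3 kcal/mol that covers eight cases of ten; the pair's order holds: the ethyl member has the lower barrier in electronic energy and in the zero-point-corrected energy.

How often such an estimate holds was counted on some computed cases of the class; for further cases it may hold less often.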